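The question asks which bonds change in `[CH:5]#[N+:2][NH-:3].COC(=O)[C:9](CO)=[CH2:1]>>COC(=O)[C@@:9]1(CO)[CH:5]=[N:2][NH:3][CH2:1]1` and how high the barrier of this step is. The answer begins with the ring of the reacting atoms at the transition state, which holds five atoms: C5, N2, N3, C1 and C9. Three of them come from `[CH:5]#[N+:2][NH-:3]`, a chain in which C5 carries one hydrogen and is triple-bonded to N2, N2 bears a formal positive charge, and N3 carries one hydrogen and a formal negative charge. The other two come from `[CH2:1]=[C:9](CO)C(=O)OC`, whose carbon-carbon double bond joins C9 to the methylene end C1. C9 also carries the ester group and a hydroxymethyl group, and neither group has a bond that changes here.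

Each end of the chain meets one end of the double bond. Two bonds form in this step, C5-C9 and N3-C1. The drawn product gives the orientation: C5, the carbon end of the chain, is attached to C9, the carbon with the two groups, and N3, the nitrogen end, is attached to C1. C5-N2 drops from a triple to a double bond, and C9-C1 drops to a single bond. N2-N3 is a single bond in both drawings. The result is `COC(=O)[C@@:9]1(CO)[CH:5]=[N:2][NH:3][CH2:1]1`, a five-membered ring with no formal charges. In it C9 has four carbon neighbours: C5, C1, the ester carbon and the hydroxymethyl carbon. The hydrogens on C5 and N3 stay on those atoms, so no hydrogen moves in this step.

What remains is the height of the barrier. Each number in a solvent rests on single points at the gas-phase geometries, in electronic energy at B3LYP-D3(BJ)/def2-SVP, and is set against the gas phase; the barrier is counted from the complex of the two partners; up to 0.5 kcal/mol counts as about the same. The calculation finds a barrier of 10.6 kcal/mol in the gas phase. In acetonitrile the conductor-like model lowers the barrier by 0.2 kcal/mol and SMD lowers it by 0.8 kcal/mol: the first counts as about the same as in the gas phase. In toluene the conductor-like model lowers the barrier by 0.1 kcal/mol and SMD lowers it by 0.7 kcal/mol: the first counts as about the same as in the gas phase. Acetonitrile and toluene leave the barrier about where the other does, 0.1 kcal/mol apart, both in the conductor-like model. By charge is meant the IAO charge. The labelled atoms are C5, N2 and N3 of `[CH:5]#[N+:2][NH-:3]` and C9 and C1 of `[CH2:1]=[C:9](CO)C(=O)OC`: at them C5-C9 and N3-C1 form, C5-N2 drops to a double bond and C9-C1 drops to a single bond. Signs aside, the labelled atoms bear 0.21 e less charge at the transition state than at the reactant end of the path. Of every 100 steps computed alike whose labelled atoms bear over 0.10 e less charge, signs aside, at the transition state, acetonitrile in the conductor-like model lowers the barrier in 30, leaves it about the same in 35 and raises it in 35: this step is one of the 35 with about the same barrier; in SMD acetonitrile lowers this step's barrier.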